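I start with what is drawn. `N#C[C:8]#[N+:5][O-:7]` is a short chain: a cyano group sits on C8, C8 is joined to N5, and N5 carries O7. N5 has the formal positive charge and O7 the formal negative one. `C/[CH:6]=[CH:3]\OC` has a double bond between C3 and C6. C3 bears the methoxy group and C6 bears the methyl group. The two groups are drawn cis. So each end of the double bond carries a different group, and each end of the chain can take a new bond.

Now the fork. The chain can add across the double bond in two ways, and each way forms two bonds. On the methoxy-bearing carbon at oxygen path, C8-C6 and O7-C3 form: `N#C[C:8]#[N+:5][O-:7].CO/[CH:3]=[CH:6]\C>>CO[C@H:3]1[O:7][N:5]=[C:8](C#N)[C@H:6]1C`. On the methoxy-bearing carbon at carbon path, C8-C3 and O7-C6 form: `N#C[C:8]#[N+:5][O-:7].CO/[CH:3]=[CH:6]\C>>CO[C@@H:3]1[C:8](C#N)=[N:5][O:7][C@@H:6]1C`. Either way a five-membered ring appears. C3-C6 drops to a single bond in both products, and C8-N5 drops to a double bond in both. The two products differ in one thing I can read directly: which ring carbon carries O7.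

What could be foreseen from the structures alone? The forecaster reasoned that the cyano group would make C8 strongly electrophilic. It reasoned that O7 would be the nucleophilic end. The forecaster reasoned that the methoxy group would concentrate electron density on C6 and leave C3 partially positive. Both ends should then match on the path joining C8 to C6 and O7 to C3. The rival path would put C8 onto C3, expected to be the least nucleophilic alkene carbon. The forecaster expected that the methoxy-bearing carbon at oxygen path would have the lower barrier. It also guessed a size for the gap.

What follows is electronic energy at ωB97M-V/def2-TZVP on geometries from B3LYP-D3(BJ)/def2-SVP in the gas phase wherever nothing else is named, with each barrier counted from the separated molecules. The blind forecast that the methoxy-bearing carbon at oxygen path would have the lower barrier holds: the barrier in electronic energy above the separated molecules at ωB97M-V/def2-TZVP//B3LYP-D3(BJ)/def2-SVP in the gas phase on the methoxy-bearing carbon at carbon path, 14.1 kcal/mol, is higher than that on the methoxy-bearing carbon at oxygen path, 8.7 kcal/mol. On the size of the gap, the blind forecast of 4.0 kcal/mol for the gap by which the methoxy-bearing carbon at oxygen path would lie below the other, both barriers taken in electronic energy above the separated molecules at ωB97M-V/def2-TZVP//B3LYP-D3(BJ)/def2-SVP in the gas phase, came out 1.4 kcal/mol too small, which counts as a hit.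

Now I walk each path to its saddle point. I take the methoxy-bearing carbon at oxygen path and look at its two new contacts. In either transition state the reacting atoms form a ring of five atoms. The optimised structure here has C8-C6 at 2.26 Å and O7-C3 at 2.65 Å at the transition state of the methoxy-bearing carbon at oxygen path. The bond orders are of Wiberg's kind, in the IAO basis, at B3LYP-D3(BJ)/def2-SVP. Next I ask how far the two forming bonds have come on this path. On average the two forming bonds stand at 20% of their change in bond order at the transition state of the methoxy-bearing carbon at oxygen path.

I turn to the methoxy-bearing carbon at carbon path. Here the partners of C8 and O7 are swapped. The computed saddle point has C8-C3 at 2.31 Å and O7-C6 at 2.32 Å at the transition state of the methoxy-bearing carbon at carbon path. On average the two forming bonds stand at 25% of their change in bond order.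

Where do these two saddle points stand along their paths? The transition state is early in both paths.

I put the two barriers side by side now. The barrier in electronic energy above the separated molecules at ωB97M-V/def2-TZVP//B3LYP-D3(BJ)/def2-SVP in the gas phase of the methoxy-bearing carbon at oxygen path lies 5.4 kcal/mol below that of the methoxy-bearing carbon at carbon path. The methoxy-bearing carbon at oxygen path is favoured over the methoxy-bearing carbon at carbon path, of the paths computed.

What sets the two saddle points apart? I compare how evenly the two new bonds are formed in each. The synchronicity at the transition state of the methoxy-bearing carbon at oxygen path, 0.69, is smaller than that at the transition state of the methoxy-bearing carbon at carbon path, 0.94.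

Then I go on to the two rings themselves, `CO[C@H]1ON=C(C#N)[C@H]1C` and `CO[C@@H]1C(C#N)=NO[C@@H]1C`. The reaction energy in electronic energy between the separate, relaxed molecules of the two sides at ωB97M-V/def2-TZVP//B3LYP-D3(BJ)/def2-SVP in the gas phase on the methoxy-bearing carbon at carbon path, -51.7 kcal/mol, is higher than that on the methoxy-bearing carbon at oxygen path, -58.6 kcal/mol.

One more look at the two barriers closes my check. The barrier in electronic energy above the separated molecules at B3LYP-D3(BJ)/def2-SVP in the gas phase on the methoxy-bearing carbon at carbon path, 9.6 kcal/mol, is higher than that on the methoxy-bearing carbon at oxygen path, 4.2 kcal/mol.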